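`c1ccc([C:2]#[N+:3][CH2-:6])cc1.C/[CH:5]=[CH:9]\CC#N`

Two groups sit on the alkene carbons in each reaction: a methyl group on C5 and, on C9, the group that varies. Both reactions start from the same nitrile ylide, `[CH2-][N+]#Cc1ccccc1`. In `c1ccc([C:2]#[N+:3][CH2-:6])cc1.C/[CH:5]=[CH:9]\CC#N>>C[C@H:5]1[C:2](c2ccccc2)=[N:3][CH2:6][C@H:9]1CC#N` the group on C9 is cyanomethyl, with a methylene between C9 and the cyano group. In `c1ccc([C:2]#[N+:3][CH2-:6])cc1.C/[CH:5]=[CH:9]\OC(F)(F)F>>C[C@H:5]1[C:2](c2ccccc2)=[N:3][CH2:6][C@H:9]1OC(F)(F)F` it is trifluoromethoxy, with the oxygen bonded directly to C9. C2-C5 and C6-C9 form in both reactions. The one change therefore stands on an atom that gains a bond.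

The forecaster reasoned that the dipole would act as a nucleophile and, probably mistakenly, took C6 as its more nucleophilic end, which in such a nitrile ylide is usually the nitrile carbon, C2. The forecaster expected the cyano group to act only inductively across its methylene. It mistakenly reasoned that the oxygen lone pair would push electron density onto the very carbon under attack by C6, though in an enol ether that density goes to the far carbon, C5. It judged that the trifluoromethyl group would blunt that donation and leave its sense intact. The forecaster thought this supposed mismatch would be the main difference between the two members. The forecaster expected the cyanomethyl member to have the lower barrier and guessed a size for the gap.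

Unless something else is named, barriers are counted from the separated molecules and given in electronic energy, in the gas phase, at ωB97M-V/def2-TZVP//B3LYP-D3(BJ)/def2-SVP. As to the ordering of the two members, the blind forecast that the cyanomethyl member would have the lower barrier holds: the barrier in electronic energy above the separated molecules at ωB97M-V/def2-TZVP//B3LYP-D3(BJ)/def2-SVP in the gas phase for the trifluoromethoxy member, 7.7 kcal/mol, is higher than that for the cyanomethyl member, 5.4 kcal/mol. The blind forecast of 2.0 kcal/mol for the gap by which the cyanomethyl member would lie below the other, both barriers taken in electronic energy above the separated molecules at ωB97M-V/def2-TZVP//B3LYP-D3(BJ)/def2-SVP in the gas phase, came out 0.3 kcal/mol too small, which counts as a hit. In the calculation, the barrier in electronic energy above the separated molecules at ωB97M-V/def2-TZVP//B3LYP-D3(BJ)/def2-SVP in the gas phase of the trifluoromethoxy member lies 2.3 kcal/mol above that of the cyanomethyl member.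

The transition states come next, beginning with C6-C9 at the varied carbon. C6-C9 at the transition state of the trifluoromethoxy member, 2.46 Å, is shorter than that bond at the transition state of the cyanomethyl member, 2.56 Å. The other new bond, C2-C5, ends on C5, the alkene partner of C9. C2-C5 at the transition state of the trifluoromethoxy member, 2.39 Å, is longer than that bond at the transition state of the cyanomethyl member, 2.33 Å. Setting bond against bond in each structure, C6-C9 at the transition state of the cyanomethyl member, 2.56 Å, is longer than C2-C5, 2.33 Å, and C6-C9 at the transition state of the trifluoromethoxy member, 2.46 Å, is longer than C2-C5, 2.39 Å.

For the progress of these bonds, the bond orders are of Wiberg's kind, in the IAO basis, at B3LYP-D3(BJ)/def2-SVP. C2-C5 and C6-C9 are about equally far along at the transition state of the cyanomethyl member, and at the transition state of the trifluoromethoxy member, C2-C5 and C6-C9 are about equally far along. The two members are about the same in the share of its change in bond order that C2-C5 has made and the share of its change in bond order that C6-C9 has made, all at the transition state. The transition state is early in both members. At the end of the path, the reaction energy in electronic energy between the separate, relaxed molecules of the two sides at ωB97M-V/def2-TZVP//B3LYP-D3(BJ)/def2-SVP in the gas phase for the cyanomethyl member, -78.9 kcal/mol, and that for the trifluoromethoxy member, -77.9 kcal/mol, are about the same.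

Does the C6-C9 distance at the transition state go along with the barrier in this pair?

In this pair the lower barrier in electronic energy above the separated molecules at ωB97M-V/def2-TZVP//B3LYP-D3(BJ)/def2-SVP in the gas phase goes with the longer C6-C9 distance at the transition state.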